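`C[C@@H:8]1[CH:6]=[C:1](C(F)(F)F)[CH2:5][O:9][C:4]1=O`

A methyl group sits on C8, which is bonded to the carbonyl carbon C4. A trifluoromethyl group sits on C1, one end of the ring double bond C6-C1, and C1 is also bonded to the methylene carbon C5. The ring oxygen O9 links C5 to C4, closing a six-membered ring. The reaction as drawn is `C[C@@H:8]1[CH:6]=[C:1](C(F)(F)F)[CH2:5][O:9][C:4]1=O>>C/[CH:8]=[CH:6]/[C:1](C(F)(F)F)=[CH2:5].O=[C:4]=[O:9]`. As drawn, from left to right, this step is a retro-hetero-Diels-Alder loss of carbon dioxide from a 3,6-dihydro-2-pyranone to a diene. Read off the two sides, C8-C4 and C5-O9 break, C8-C6 and C1-C5 rise to double bonds, C6-C1 drops to a single bond, and O9-C4 rises to a double bond.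

The forecaster reasoned that a monocyclic unsaturated lactone of this kind would need strong heating to lose carbon dioxide. It thought that the methyl and trifluoromethyl groups would adjust the barrier and leave the mechanism unchanged. The forecaster reasoned that the stable linear carbon dioxide would ease the carbon-oxygen cleavage. The forecaster argued that the loss of two sigma bonds would be repaid by the new carbon-oxygen pi bond of carbon dioxide and by the conjugation of the diene. The step should therefore come out downhill in electronic energy.

A number for the barrier needs a convention. Unless something else is named, an energy here is an electronic energy at ωB97M-V/def2-TZVP on geometries from B3LYP-D3(BJ)/def2-SVP in the gas phase, and a barrier is counted from the reactant at its lowest located minimum. In the calculation the saddle point of the step stands at a barrier of 45.4 kcal/mol in electronic energy above the reactant at its lowest located minimum at ωB97M-V/def2-TZVP//B3LYP-D3(BJ)/def2-SVP in the gas phase. The blind forecast of 40.0 kcal/mol for the barrier in electronic energy above the reactant at its lowest located minimum at ωB97M-V/def2-TZVP//B3LYP-D3(BJ)/def2-SVP in the gas phase was 5.4 kcal/mol too low.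

The starting point of the count comes next. With a second one, the calculation has a barrier of 45.4 kcal/mol in electronic energy above the minimum at the reactant end of the path at ωB97M-V/def2-TZVP//B3LYP-D3(BJ)/def2-SVP in the gas phase.

The level of theory is the next thing to vary. Keeping the structures of the saddle point and of the minima on both sides as B3LYP-D3(BJ)/def2-SVP gave them, the barrier in electronic energy above the reactant at its lowest located minimum in the gas phase is 40.2 kcal/mol at B3LYP-D3(BJ)/def2-SVP, 46.5 kcal/mol at M06-2X/def2-TZVP, 45.3 kcal/mol at PBE0-D3(BJ)/def2-SVP and 45.4 kcal/mol at ωB97M-V/def2-TZVP. Stated as a shift, set against B3LYP-D3(BJ)/def2-SVP, M06-2X/def2-TZVP//B3LYP-D3(BJ)/def2-SVP raises the barrier, counted from the reactant at its lowest located minimum, by 6.3 kcal/mol, both in electronic energy in the gas phase. Likewise, set against B3LYP-D3(BJ)/def2-SVP, PBE0-D3(BJ)/def2-SVP//B3LYP-D3(BJ)/def2-SVP raises the barrier, counted from the reactant at its lowest located minimum, by 5.1 kcal/mol, both in electronic energy in the gas phase.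

The last variation is the medium, with two continuum treatments for each of two solvents. For acetonitrile, going from the gas phase to a conductor-like polarizable continuum model of acetonitrile at B3LYP-D3(BJ)/def2-SVP, in electronic energy, moves the barrier, counted from the reactant at its lowest located minimum, by 0.8 kcal/mol, which counts as about the same, and going from the gas phase to the SMD (solvation model based on density) continuum model of acetonitrile at B3LYP-D3(BJ)/def2-SVP, in electronic energy, moves the barrier, counted from the reactant at its lowest located minimum, by 0.5 kcal/mol, which counts as about the same. For toluene, going from the gas phase to a conductor-like polarizable continuum model of toluene at B3LYP-D3(BJ)/def2-SVP, in electronic energy, moves the barrier, counted from the reactant at its lowest located minimum, by 0.4 kcal/mol, which counts as about the same, and going from the gas phase to the SMD (solvation model based on density) continuum model of toluene at B3LYP-D3(BJ)/def2-SVP, in electronic energy, moves the barrier, counted from the reactant at its lowest located minimum, by 0.0 kcal/mol, which counts as about the same.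

The step leads to carbon dioxide and the diene, and what remains to ask is where that end point lies. For the two sides the calculation arrives at a 0.2 kcal/mol reaction energy in electronic energy between the separate, relaxed molecules of the two sides at ωB97M-V/def2-TZVP//B3LYP-D3(BJ)/def2-SVP in the gas phase. The blind forecast of -8.0 kcal/mol for the reaction energy in electronic energy between the separate, relaxed molecules of the two sides at ωB97M-V/def2-TZVP//B3LYP-D3(BJ)/def2-SVP in the gas phase was 8.2 kcal/mol too low. A second count brings a -1.8 kcal/mol reaction energy in electronic energy between the minima at the two ends of the path at ωB97M-V/def2-TZVP//B3LYP-D3(BJ)/def2-SVP in the gas phase, beside a -2.2 kcal/mol reaction energy in electronic energy between the minima at the two ends of the path at B3LYP-D3(BJ)/def2-SVP in the gas phase.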